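The bonds to be made and broken in `C[B@@H-:5](c1ccccc1F)[N+:2](C)=[CH2:1]>>C[B:5](c1ccccc1F)[N:2](C)[CH3:1]` are H5-C1 and B5-H5. As drawn, from left to right, this step is a hydride shift from boron to carbon in the Lewis adduct of a borane and an imine. The step starts from the Lewis adduct of the borane and the imine, and the B-N bond stays; the saddle point and the path are computed here for that adduct alone, in the gas phase. The left side is one molecule with two formal charges that cancel. B5 carries the negative charge and has four neighbours: a methyl group, a fluorophenyl group, H5 and N2. The ring has its fluorine on the carbon next to the one bonded to B5. N2 carries the positive charge and has three neighbours: a methyl group, B5 and, through a double bond, C1. C1 is a methylene end with two hydrogens of its own. B5 is drawn as a stereocentre. The right side is one molecule with no formal charges. H5 passes from B5 to C1, where the H5-C1 bond is new and B5-H5 is gone. C1 now carries three hydrogens, as a methyl group on N2, and C1-N2 drops to a single bond. B5 has three neighbours on this side: the methyl group, the fluorophenyl group and N2. N2 bears two methyl groups and B5. The comparison is of electronic energies in the gas phase; one set of geometries, optimised at B3LYP-D3(BJ)/def2-SVP, serves both levels; each reaction energy is taken between the reactant and the product, each at its lowest located minimum. From B3LYP-D3(BJ)/def2-SVP to B3LYP-D3(BJ)/def2-TZVP this step's reaction energy goes from -31.4 kcal/mol to -30.1 kcal/mol; that is a shift of +1.3 kcal/mol. Within the class, over 108 counted steps, the shift has a median of +1.3 kcal/mol, eight of ten from +0.9 kcal/mol to +1.6 kcal/mol; this step is among those counted and lies inside that span. With a further step of this class in hand, add 1.3 kcal/mol to its reaction energy at B3LYP-D3(BJ)/def2-SVP to estimate the one at B3LYP-D3(BJ)/def2-TZVP, usually to within 0.4 kcal/mol, that span's farthest reach from its median; the margin is on the shift between the two levels alone, not on how accurate either level is. On this step -31.4 kcal/mol plus 1.3 kcal/mol gives -30.1 kcal/mol, which is the value computed at B3LYP-D3(BJ)/def2-TZVP to the tenth; the rule aside, 1.3 kcal/mol separates the value at B3LYP-D3(BJ)/def2-SVP from the value at B3LYP-D3(BJ)/def2-TZVP.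

How often such an estimate holds was counted on some computed cases of the class; for further cases it may hold less often.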